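`COc1ccc([C:9]2=[CH:1][S:4][C@@H:2]2C)cc1>>COc1ccc(/[C:9]([CH:1]=[S:4])=[CH:2]\C)cc1`

`C[C@H:2]1[S:4][CH:1]=[C:9]1OC(F)(F)F>>C/[CH:2]=[C:9](\OC(F)(F)F)[CH:1]=[S:4]`

The two reactions drawn here belong to one class: read from left to right, each is a four-electron ring opening of a 2H-thiete.

Both reactions start from the same ring: four-membered, built from three carbons and one sulfur, with one double bond and a methyl group on its saturated carbon. In the 4-methoxyphenyl member and the trifluoromethoxy member alike, C1-C9 is the ring double bond, S4 links C1 to C2, and C2 carries the methyl group and one hydrogen, closing the ring through C9-C2. S4-C2 breaks and the ring opens. In the same step C1-C9 drops to a single bond, S4-C1 rises to a double bond and C9-C2 rises to a double bond. The one group that is changed stands on C9. The 4-methoxyphenyl member has there a benzene ring, joined through one of its carbons and bearing a methoxy group para to that carbon; the trifluoromethoxy member has the oxygen of a trifluoromethoxy group bonded directly to C9. C9 is directly bonded to C2, an end of the breaking bond, and the drawn order changes in its bonds to C1 and C2. Each product is an open-chain thioaldehyde: S4 and one hydrogen sit on C1, which is joined to C9 of an alkene that ends in C2 with its methyl group.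

Electronic energy and the level B3LYP-D3(BJ)/def2-SVP apply to every barrier here; a barrier means, for both members, the height above the reactant at its lowest located minimum; at 1.0 kcal/mol or less a gap counts as too close to call; the energies in both media rest on the geometries optimised in the gas phase.

In the gas phase the calculation gives 22.3 kcal/mol for the 4-methoxyphenyl member and 21.0 kcal/mol for the trifluoromethoxy member; between the two lies a gap of 1.3 kcal/mol, the trifluoromethoxy member being the lower.

The 4-methoxyphenyl member's barrier stands at 21.2 kcal/mol and the trifluoromethoxy member's at 20.0 kcal/mol in a conductor-like polarizable continuum model of acetonitrile; between the two lies a gap of 1.2 kcal/mol, the trifluoromethoxy member being the lower.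

Set against the gas phase, the conductor-like model of acetonitrile moves the 4-methoxyphenyl member's barrier by -1.1 kcal/mol and the trifluoromethoxy member's by -1.0 kcal/mol; with its sign, as the trifluoromethoxy member's barrier less the 4-methoxyphenyl member's, the gap reads -1.3 kcal/mol and then -1.2 kcal/mol: a move of 0.1 kcal/mol.

Among 114 counted pairs that 91 reactions of the class form, by size, the median move is 1.2 kcal/mol for a barrier and 0.4 kcal/mol for a gap, and eight gaps of ten move by 0.9 kcal/mol or less; counted over the 72 pairs whose gap is called in the gas phase: the same order in the conductor-like model of acetonitrile in 67, the other order in none, too close to call in 5; this pair is among those counted.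

For a further pair of this class, what the gap is in the gas phase serves as the estimate in the conductor-like model of acetonitrile, and eight of ten stay within 0.9 kcal/mol of that; a single barrier is another matter: its median move, 1.2 kcal/mol, is at least twice the gap's, 0.4 kcal/mol; what is counted is what the change of medium does to a pair's gap, not the error of the continuum model.

For this pair the gap's move is 0.1 kcal/mol: within the 0.9 kcal/mol that covers eight cases of ten; the trifluoromethoxy member has the lower barrier in the gas phase and in the conductor-like model of acetonitrile alike: the order holds.

How often such an estimate holds was counted on some computed cases of the class; for further cases it may hold less often.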